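A: Begin with what the forecaster could see: the two drawn structures, `C=[CH:6][N:9](N)[C:2](C)=[O:4]` and `C=[CH:6][O:4]/[C:2](C)=[N:9]/N`, the bonds that change, the method and the medium. It saw no number of the calculation.

B: What do the drawings themselves say?

A: C6 is the inner carbon of the vinyl group, and in the reactant it sits on N9. N9 also bears the amino group and the acetyl carbon C2. In the product the vinyl group sits on O4. N9-C6 breaks and C6-O4 forms. C2-O4 drops to a single bond, and N9-C2 rises to a double bond.

B: And the reacting atoms at the saddle point?

A: C6, N9, C2 and O4 make a ring of four atoms.

B: How did the forecaster get from there to a barrier?

A: The forecaster reasoned that a ring so small, with a trigonal carbon as the migrating atom, would make the shift costly. It thought the stabilisation of the amide unit would have to be given up as the vinyl group leaves nitrogen. The forecaster argued that the amino group should push electron density onto N9 and make it a poorer leaving site. From all this it expected a high barrier.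

B: The geometry?

A: The forecaster pictured C6 bridging two heteroatoms that lie close to one another in the amide. It expected both partial bonds to be stretched to like lengths, with the oxygen contact guessed the shorter of the two. The transition state was expected to be central.

B: Then the calculation. Which convention for the energies?

A: For everything that comes next, barriers are counted from the minimum at the reactant end of the path; unless something else is named they are given in electronic energy, in the gas phase, at B3LYP-D3(BJ)/def2-SVP.

B: How high is the climb at the other methods?

A: One single-point method yields a barrier of 62.7 kcal/mol in electronic energy above the minimum at the reactant end of the path at M06-2X/def2-TZVP//B3LYP-D3(BJ)/def2-SVP in the gas phase. The other yields a barrier of 60.3 kcal/mol in electronic energy above the minimum at the reactant end of the path at ωB97M-V/def2-TZVP//B3LYP-D3(BJ)/def2-SVP in the gas phase.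

B: And at the method of the geometry?

A: There the calculation finds a barrier of 62.0 kcal/mol in electronic energy above the minimum at the reactant end of the path at B3LYP-D3(BJ)/def2-SVP in the gas phase. The blind forecast of 44.0 kcal/mol for the barrier in electronic energy above the minimum at the reactant end of the path at B3LYP-D3(BJ)/def2-SVP in the gas phase lies 18.0 kcal/mol under the calculated value.

B: Now the forming bond.

A: The optimised saddle point has C6-O4 at 1.75 Å at the transition state. The forecast of 1.93 Å for C6-O4 is 0.18 Å longer than the calculated value.

B: The breaking one?

A: In the same structure stands N9-C6 at 1.88 Å. For this distance, the forecast of 1.96 Å for N9-C6 is 0.08 Å longer than the calculated value and counts as a hit.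

B: How far have the two bonds come in bond order?

A: A word on definitions: the bond orders are of Wiberg's kind, in the IAO basis and the charges are IAO charges. Computed in that way, C6-O4 has covered 52% of the way to its product bond order at the transition state, and N9-C6 has covered 56% of the way to its product bond order. The electronic analysis also yields a synchronicity of 0.97 at the transition state.

B: Where does that place the saddle point along the path?

A: The blind forecast that the transition state would be central holds: the transition state is central.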